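`[CH:3]#[N+:2][CH2-:6].CCC[C:9]#[C:7]C>>CCC[C:9]1=[C:7](C)[CH:3]=[N:2][CH2:6]1`

`C[C:3]#[N+:2][CH2-:6].CCC[C:9]#[C:7]C>>CCC[C:9]1=[C:7](C)[C:3](C)=[N:2][CH2:6]1`

The two reactions drawn here belong to one class: read from left to right, each is a 1,3-dipolar cycloaddition of a nitrile ylide to an alkyne.

The hydrogen member and the methyl member differ at one atom: C3, the carbon at the nitrile end of the ylide, bears a hydrogen in the hydrogen member and a methyl group in the methyl member. Everything else in the drawings is shared. The ylide is a chain of three atoms, C3, N2 and C6. C3 is joined to N2 by a triple bond, N2 carries the positive charge, and C6 is a methylene end carrying the negative charge. The partner in each reaction is the same alkyne, a chain of six carbons with its triple bond between C7 and C9. C7 carries a methyl group and C9 a propyl group. In each reaction two bonds form: C3-C7 and C6-C9. No bond breaks outright. C7-C9 drops to a double bond, and the carbon-nitrogen triple bond of the ylide is drawn as a double bond in the product. The changed group sits directly on a reacting atom, C3, the atom that takes up the new bond to C7. Each product is a five-membered ring holding one nitrogen. Around the ring the atoms run C3, N2, C6, C9, C7, and the group on C3 stays in place.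

No lower barrier is named where the two lie within 1.0 kcal/mol; one set of geometries, from B3LYP-D3(BJ)/def2-SVP, serves both kinds of energy, and the harmonic frequencies come from there too; the zero of both barriers is the separated molecules; the numbers compared are barriers at B3LYP-D3(BJ)/def2-SVP in the gas phase; 298.15 K and 1 atm, ideal gas, are the conditions of the free energies; two freely moving molecules have become one body at the saddle point, which trades translation and rotation for vibration, and the free energy counts this trade where the electronic energy does not. The hydrogen member's barrier stands at 10.0 kcal/mol and the methyl member's at 8.8 kcal/mol in electronic energy, a gap of 1.2 kcal/mol with the methyl member as the lower. The barriers in free energy are 24.2 kcal/mol for the hydrogen member and 22.1 kcal/mol for the methyl member: the two lie 2.1 kcal/mol apart, and the methyl member has the lower barrier. The change from electronic energy to free energy moves the hydrogen member's barrier by +14.2 kcal/mol and the methyl member's by +13.3 kcal/mol; with its sign, as the methyl member's barrier less the hydrogen member's, the gap reads -1.2 kcal/mol and then -2.1 kcal/mol: a move of 0.9 kcal/mol. Over 164 counted pairs, made of 191 reactions of this class, the same change of the kind of energy moves a barrier by 12.4 kcal/mol in the median and a pair's gap by 0.5 kcal/mol, sizes without sign; eight of ten gaps move by 1.1 kcal/mol or less; where the gap is called in electronic energy, in 113 pairs, the order holds in free energy in 100, turns in 1 and is too close to call in 12; this pair is one of those counted. Should a further pair of this class come up, the estimate of the gap in free energy is the gap in electronic energy, to within 1.1 kcal/mol in eight cases of ten; a single barrier is another matter: its median move, 12.4 kcal/mol, is at least twice the gap's, 0.5 kcal/mol; these numbers leave aside how near the harmonic treatment comes to the truth. This pair's gap moves by 0.9 kcal/mol, within the allowance of 1.1 kcal/mol; the order of the two holds, with the methyl member the lower in electronic energy as in free energy.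

How often such an estimate holds was counted on some computed cases of the class; for further cases it may hold less often.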